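How far along its path does the saddle point of this step lie, and does the step go with its class?

The answer starts from the drawn reaction, `COC[C:5]([N-:8][N+:2]#[C:9]C)=[O:6]>>COC[c:5]1[n:8][n:2][c:9](C)[o:6]1`. C9 carries a methyl group and, as drawn, a triple bond to N2. N2 bears a formal positive charge and N8 a formal negative charge, and a single bond joins these two nitrogens. N8 is bonded to C5, the carbon of a carbonyl group. C5 carries a double bond to O6 and a methoxymethyl group, whose methylene carbon stands directly on C5. The ether oxygen of that group lies outside the five atoms that matter here. None of those five atoms carries a hydrogen. The reactant, `C[C:9]#[N+:2][N-:8][C:5](=[O:6])COC`, is an open chain that runs O6, C5, N8, N2, C9, with the methyl group on the C9 end and the methoxymethyl group on C5, the next atom in from the O6 end.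

The step drawn here, read from left to right, is a ring closure of an N-acyl nitrile imine to a 1,3,4-oxadiazole.

The new bond is C9-O6, and it joins the two ends of that chain. The ring in the product, `COC[c:5]1[n:8][n:2][c:9](C)[o:6]1`, has five atoms: O6, C5, N8, N2 and C9. One bond forms, and the other three changes are changes of order among atoms that stay bonded. Written with localised bonds, the product shows these changes directly. C5-O6 drops to a single bond. N8-C5 rises to a double bond. C9-N2 drops from a triple bond to a double bond. The formal charges on N2 and N8 are gone in the product, and both structures are neutral overall. The atom count stays the same, so reactant and product are isomers and the step takes nothing up and gives nothing off. In the ring, O6 lies between C5 and C9, and the two nitrogens are bonded to each other. The methyl group stays on C9 and the methoxymethyl group stays on C5, so each ring carbon holds one group outside the ring. The bonds to both groups stay as drawn.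

At B3LYP-D3(BJ)/def2-SVP in the gas phase: electronic energies, counted from the minimum at the reactant end of the path; a bond's progress is the share made of its change in Wiberg bond order between the path's two ends. The step has a barrier of 7.1 kcal/mol and a reaction energy of -30.6 kcal/mol. The saddle point has C9-O6 at 2.30 Å (bond order 0.22). There the forming bond has come 16% of its way; in its class, 97 steps computed alike, the median is 16% and eight of ten lie between 15% and 17%: this step lies at that median. These steps split at their median reaction energy, -31.8 kcal/mol: the more downhill half has its saddle points at a median of 16%, the other half at 16%: within a point of each other: in this class the two halves do not part; this step is of the less downhill half. Three classes computed alike, in the order of their median reaction energies, each with that median and with the median of how far the bonds have come at its saddle points: a 1,3-dipolar cycloaddition of a nitrile imine to a nitrile, 47 steps: -78.0 kcal/mol, 17%; this step's class, 97 steps: -31.8 kcal/mol, 16%; a [1,5]-sigmatropic hydrogen shift, 624 steps: -1.7 kcal/mol, 49%. On a next step of this step's class allow for one point to either side of the class's median: eight of ten or more of its steps lie within that. With the geometries unchanged, a better level, ωB97M-V/def2-TZVP, gives this step a reaction energy of -39.2 kcal/mol. At ωB97M-V/def2-TZVP the median reaction energy for this step's class would be about -41 kcal/mol in place of -31.8 kcal/mol.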